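`C[C:1]1([OH:2])C(N)C[CH:5]1O`

The ring of atoms in which the bonds change has four members at the saddle point, C1, O2, H2 and C5, and they belong to this step: `C[C:1]1([OH:2])C(N)C[CH:5]1O>>C[C:1](C(N)C[CH2:5]O)=[O:2]`. What changes in this step is this: a carbon-hydrogen bond forms, a carbon-carbon bond breaks, a hydrogen-oxygen bond breaks and a carbon-oxygen single bond becomes a double bond; the class of this step holds steps that start from one molecule, taken from two public data sets and computed anew, that share one pattern of such changes with it. In the steps of one class the same bonds change and the same ones share an atom; the members have at most 10 non-hydrogen atoms. The reactant `C[C:1]1([OH:2])C(N)C[CH:5]1O` is a single molecule built on a cyclobutane, a carbocycle of four carbons. Going round it: C1, then a carbon bearing an amino group, then a methylene carbon, then C5, which closes back onto C1. C1 carries a methyl group and the hydroxyl group O2-H2, on top of its two ring bonds. C5 carries the other hydroxyl group and one hydrogen. The two hydroxyl groups sit on neighbouring ring carbons, so the reactant is a vicinal diol. C5-C1 breaks, and that opens the cyclobutane. O2-H2 breaks and C5-H2 forms in the same step, and C1-O2 rises to a double bond. The product `C[C:1](=[O:2])C(N)C[CH2:5]O` is an open chain with a new ketone: C1 is the carbonyl carbon, set between the methyl group and the amino-bearing carbon, and C5 is the chain end, a methylene carbon bearing the former H2 and its hydroxyl group. In this class one molecule passes through the saddle point; its barriers here are measured from the minimum at the reactant end of the path, at B3LYP-D3(BJ)/def2-SVP, on that level's own geometries and harmonic frequencies, the gas ideal at 1 atm, 298.15 K. Zero-point energy, thermal enthalpy and entropy all change on the way up; the first two changes, and minus the temperature times the third, make the electronic barrier a free energy of activation. -4.7 kcal/mol: that is the correction of this step, whose barrier is 71.5 kcal/mol in electronic energy and 66.8 kcal/mol in free energy. Taken alone the entropy term amounts to -0.7 kcal/mol; with one molecule, translation is kept and rotation nearly so, and what changes is vibration. Counted over 191 of the class's steps, the correction has a median of -5.2 kcal/mol; the middle four fifths reach from -6.4 kcal/mol to -3.9 kcal/mol; the step told here lies inside that range. Taking 5.2 kcal/mol off the electronic barrier of each of these steps gave the one in free energy to within 1.3 kcal/mol in at least four cases in five: the margin to keep. What the median correction gives here, 66.3 kcal/mol, misses the computed 66.8 kcal/mol by 0.5 kcal/mol: inside the margin.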